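`O=[c:6]1[nH][cH:7][c:8](O)[nH:2]1`

Four atoms make up the ring of reacting atoms at the saddle point: N2, C6, C7 and C8. Every bond that changes in this step lies between two of them.

What does the reactant look like? `O=[c:6]1[nH][cH:7][c:8](O)[nH:2]1` is a five-membered ring in which the carbonyl carbon C6 is flanked by two nitrogens, one of them N2. N2 is also joined to C8, the carbon that bears the hydroxyl group, and C8 is joined to C7, a ring carbon with one hydrogen.

What has to happen to reach `[H]/[N:2]=[C:8](\O)[CH:7]1N[C:6]1=O`? N2-C6 breaks, which opens the five-membered ring. C6-C7 forms, and with the unlabelled nitrogen that bridges these two carbons a three-membered ring closes. N2-C8 rises to a double bond, while C8-C7 drops to a single bond. C8, with its hydroxyl group and N2, ends up as a side chain on the small ring.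

How are the energies of this step counted? The convention comes once: what follows is electronic energy at B3LYP-D3(BJ)/def2-SVP in the gas phase wherever nothing else is named, with each barrier counted from the minimum at the reactant end of the path. The saddle point and the minima on both sides were optimised at that level, and the other levels are single points on those geometries.

How high is the climb at the geometry's own level? The calculation gives a 72.6 kcal/mol barrier in electronic energy above the minimum at the reactant end of the path at B3LYP-D3(BJ)/def2-SVP in the gas phase. For the other end of the path it gives a reaction energy of 43.8 kcal/mol in electronic energy between the minima at the two ends of the path at B3LYP-D3(BJ)/def2-SVP in the gas phase.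

What is left when the dispersion term is taken away? The calculation then gives a 72.9 kcal/mol barrier in electronic energy above the minimum at the reactant end of the path at B3LYP/def2-SVP//B3LYP-D3(BJ)/def2-SVP in the gas phase. As for the difference, at B3LYP-D3(BJ)/def2-SVP, in electronic energy, the D3(BJ) dispersion term moves the barrier, counted from the minimum at the reactant end of the path, by 0.3 kcal/mol, which counts as about the same.

What does the next level give, with its own basis set? The result is a 72.6 kcal/mol barrier in electronic energy above the minimum at the reactant end of the path at M06-2X/def2-TZVP//B3LYP-D3(BJ)/def2-SVP in the gas phase, beside a reaction energy of 40.7 kcal/mol in electronic energy between the minima at the two ends of the path at M06-2X/def2-TZVP//B3LYP-D3(BJ)/def2-SVP in the gas phase. In the comparison, set against B3LYP-D3(BJ)/def2-SVP, M06-2X/def2-TZVP//B3LYP-D3(BJ)/def2-SVP moves the barrier, counted from the minimum at the reactant end of the path, by 0.1 kcal/mol, which counts as about the same, both in electronic energy in the gas phase.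

And the remaining level? Here the calculation gives a 71.0 kcal/mol barrier in electronic energy above the minimum at the reactant end of the path at ωB97M-V/def2-TZVP//B3LYP-D3(BJ)/def2-SVP in the gas phase, with a reaction energy of 40.7 kcal/mol in electronic energy between the minima at the two ends of the path at ωB97M-V/def2-TZVP//B3LYP-D3(BJ)/def2-SVP in the gas phase. For the barrier, set against B3LYP-D3(BJ)/def2-SVP, ωB97M-V/def2-TZVP//B3LYP-D3(BJ)/def2-SVP lowers the barrier, counted from the minimum at the reactant end of the path, by 1.6 kcal/mol, both in electronic energy in the gas phase.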